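Notes on this one, reading the drawing first: `C[C:8]([CH3:9])=[CH:1][CH-:10][N+:4]#[C:3]c1cccc(Cl)c1>>C[C:8](=[CH2:9])/[CH:1]=[CH:10]\[N:4]=[CH:3]\c1cccc(Cl)c1`. C3, the nitrile carbon, carries a meta-chlorophenyl ring and no hydrogen, and it is bonded to N4, which bears the formal positive charge. Next along the chain comes C10, with the formal negative charge and one hydrogen, then C1, also with one hydrogen, then C8, which carries two methyl groups. One of those methyls is C9, and H9 is one of its three hydrogens.

The step drawn here, read from left to right, is a [1,6] shift of hydrogen from a methyl group, cis to the dipole on the far carbon of the vinyl group, to the nitrile carbon of a C-vinyl nitrile ylide, giving a 2-azatriene.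

H9 leaves C9 and ends up on C3: the H9-C9 bond breaks and the H9-C3 bond forms. Along the chain between those two ends, C9-C8 rises to a double bond, C8-C1 drops to a single bond, and C1-C10 rises to a double bond. The triple bond between nitrogen and the nitrile carbon is drawn as a double bond on the product side. The product is neutral, with no formal charge left on N4 or C10. New in it: C3 bears the former H9 beside its aryl ring, and C9 is a terminal methylene.

Measured from the reactant at its lowest located minimum, the two barriers share one level, B3LYP-D3(BJ)/def2-SVP in the gas phase, which also gave geometries and harmonic frequencies; in this class one molecule passes through the saddle point. The zero-point energy is the vibrational energy left at absolute zero; the saddle point's share less the starting point's is added to the electronic barrier. A barrier of 10.4 kcal/mol with zero-point energy stands beside this step's electronic barrier of 12.6 kcal/mol: the correction is -2.2 kcal/mol. A median correction of -2.2 kcal/mol comes from 166 counted steps of the class; the range -2.5 kcal/mol to -2.0 kcal/mol covers four of five; the step told here lies inside that range. Expect a further step's barrier with zero-point energy to be its electronic barrier less 2.2 kcal/mol, with a margin of 0.3 kcal/mol, as in at least four of five counted steps of the class. Here: 12.6 kcal/mol less 2.2 kcal/mol leaves 10.4 kcal/mol, against 10.4 kcal/mol computed: 0.0 kcal/mol apart, inside the margin.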